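`COC(=O)[CH:5]=[N+:2]=[N-:1].CCS[CH:8]=[CH2:9]`

The ring in which the bonds of this step change has five atoms, C5, N2, N1, C9 and C8, and it can be read off the reaction as drawn: `COC(=O)[CH:5]=[N+:2]=[N-:1].CCS[CH:8]=[CH2:9]>>CCS[C@@H:8]1[C@H:5](C(=O)OC)[N:2]=[N:1][CH2:9]1`. As drawn, from left to right, this step is a 1,3-dipolar cycloaddition of a diazo compound to an alkene.

Each partner brings its own atoms to that ring. In `COC(=O)[CH:5]=[N+:2]=[N-:1]` the carbon C5 carries one hydrogen and the ester group and is double-bonded to N2, which bears the formal positive charge; N1, at the end of the chain, bears the formal negative charge. In `[CH2:9]=[CH:8]SCC` the double bond joins C8, which carries the sulfur of the ethylthio group, to C9, a methylene end. In the product `CCS[C@H:8]1[CH2:9][N:1]=[N:2][C@H:5]1C(=O)OC` the ester group is still on C5 and the ethylthio group is still on C8. Two bonds form as drawn, C5-C8 and N1-C9. C5-N2 drops to a single bond, and C8-C9 drops to a single bond. N2-N1 is drawn double on both sides. The drawing leaves open where on the path the transition state lies and how high it stands.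

For the path, unless something else is named, barriers are counted from the complex of the two partners and given in electronic energy, in the gas phase, at B3LYP-D3(BJ)/def2-SVP. Throughout, bond orders are Wiberg bond orders in the IAO basis and charges are IAO charges. The path runs in one stage.

The atoms to watch are C5 with C8, and N1 with C9. The point at 23% of the stretch of the path in which the bonds change has an electronic energy at B3LYP-D3(BJ)/def2-SVP in the gas phase of 18.6 kcal/mol above the complex of the two partners, with 2.50 Å for C5-C8 (bond order 0.14), 2.29 Å for N1-C9 (0.17).

Where does the transition state lie? The transition state lies at 44% of the stretch of the path in which the bonds change.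

How high does it stand? The calculation gives a barrier that comes to 23.1 kcal/mol above the complex of the two partners, in electronic energy at B3LYP-D3(BJ)/def2-SVP in the gas phase. Beside it stands a barrier that comes to 25.6 kcal/mol above the complex of the two partners, in electronic energy at ωB97M-V/def2-TZVP//B3LYP-D3(BJ)/def2-SVP in the gas phase.

Is this transition state early or late? Early or late is judged here by the bond orders: on average the two forming bonds have come 39% of their way at the transition state (early under 40%, late over 60%), which makes it early; the place on the way, in per cent of the stretch, is a second measure. In the optimised structure the transition state is s-trans: the non-reacting carbonyl group on C5 has its oxygen on the side of its bond to C5 away from the double bond C5-N2.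

Look again at C5 with C8, and at N1 with C9. The point at 74% of the stretch of the path in which the bonds change has an electronic energy at B3LYP-D3(BJ)/def2-SVP in the gas phase of 10.3 kcal/mol above the complex of the two partners, with 1.96 Å for C5-C8 (bond order 0.72), 1.79 Å for N1-C9 (0.78).

The path goes on beyond the point at 74% of that stretch: the energy there is still 27.8 kcal/mol above the minimum at the product end of the path. The step has a reaction energy that comes to -17.5 kcal/mol between the minima at the two ends of the path, in electronic energy at B3LYP-D3(BJ)/def2-SVP in the gas phase. This step's reaction energy is better taken from ωB97M-V/def2-TZVP, which on the same geometries gives -25.6 kcal/mol.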